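Notes to self, starting from the drawing `Fc1cc(F)cc([C:3]2=[CH:4][C@@H:11]3[CH:7]=[CH:2][C@H:8]2[CH2:5][CH2:6]3)c1`. C3 carries a phenyl ring with two fluorines, each meta to the link to C3, and C3 is doubly bonded to C4, which bears one hydrogen. Next to C4 stands the bridgehead C11, and the other bridgehead, C8, is bonded directly to C3. Three bridges of two carbons each run between C8 and C11: C4-C3 and C2-C7, each drawn double, and C5-C6, drawn single, with two methylene groups. Every ring of this bicycle has six atoms. The fluorinated phenyl ring is attached to one alkene bridge; the other alkene bridge, C2-C7, carries hydrogens alone.

The whole change is `Fc1cc(F)cc([C:3]2=[CH:4][C@@H:11]3[CH:7]=[CH:2][C@H:8]2[CH2:5][CH2:6]3)c1>>Fc1cc(F)cc(-[c:3]2[cH:4][cH:11][cH:7][cH:2][cH:8]2)c1.[CH2:5]=[CH2:6]`. One molecule goes in and two come out. On the right stands ethene, made of C5 and C6, and beside it a biphenyl in which C3, C4, C11, C7, C2 and C8 now make up the second phenyl ring. That ring still holds the fluorinated phenyl ring on C3, and this link stays as it is. Two bonds have to go: C11-C6 breaks and C8-C5 breaks, and these are the two single bonds that tie the saturated bridge to the bridgeheads. C5-C6 rises to a double bond, and that is the ethene. In the ring that stays behind, C11-C4, C11-C7, C3-C8 and C8-C2, all drawn single, gain double-bond character. No hydrogen moves: C4, C11, C7, C2 and C8 each hold one on both sides of the arrow, and C5 and C6 keep two each. What remains to ask is how high the barrier of this step is.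

Each number in a solvent rests on single points at the gas-phase geometries, in electronic energy at B3LYP-D3(BJ)/def2-SVP, and is set against the gas phase; the barrier is counted from the minimum at the reactant end of the path; up to 0.5 kcal/mol counts as about the same. For this step the calculation finds a barrier of 29.3 kcal/mol in the gas phase. Acetonitrile lowers the barrier by 0.5 kcal/mol in the conductor-like model and raises it by 0.1 kcal/mol in SMD: both count as about the same as in the gas phase. Toluene lowers the barrier by 0.3 kcal/mol in the conductor-like model and raises it by 0.5 kcal/mol in SMD: both count as about the same as in the gas phase. Between the two solvents in the conductor-like model the barrier differs by 0.2 kcal/mol, which counts as about the same. Charges are IAO charges. The labelled atoms are the carbons of the bicycle, namely C3 and C4 of the bridge with the phenyl ring, C2 and C7 of the other alkene bridge, C5 and C6 of the saturated bridge, and the bridgeheads C8 and C11; at them C11-C6 and C8-C5 break, C5-C6 rises to a double bond, C11-C4, C11-C7, C3-C8 and C8-C2 gain double-bond character, and C4-C3 and C2-C7 go from drawn double bonds to bonds of the second phenyl ring of the biphenyl. The labelled atoms bear about as much charge, whatever its sign, at the transition state as at the reactant end of the path. Take 100 steps computed alike whose labelled atoms bear about as much charge, signs aside, at the transition state: acetonitrile in the conductor-like model lowers the barrier in 51 of them, leaves it about the same in 33 and raises it in 16; this step is among the 33 with about the same barrier; in SMD acetonitrile leaves this step's barrier about the same.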